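How high is the barrier of this step, when one saddle point can be quoted as several different numbers?

Look first at the step as drawn: `CS[c:7]1o[cH:1][cH:8][cH:3]1.N#Cc1cccc([CH:4]=[O:9])c1>>CS[C@@:7]12O[C@@H:1]([CH:8]=[CH:3]1)[O:9][C@@H:4]2c1cccc(C#N)c1`. C7 carries the methylthio group and stands in a five-membered ring, right beside the ring oxygen. C1 is the other carbon beside that oxygen, and it bears a hydrogen. C4 is the aldehyde carbon, double-bonded to O9, and it carries an aryl ring with a cyano group on it.

As drawn, from left to right, this step is a hetero-Diels-Alder reaction of a diene with a heterodienophile.

Two bonds form, C7-C4 and C1-O9. C4-O9 drops to a single bond, C3-C8 rises to a double bond, and C7-C3 and C8-C1 drop to single bonds. The reacting atoms form a ring of six atoms at the transition state, and its shape is exo.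

From the structures alone, one would expect the methylthio group to help the attack on the carbonyl carbon. The cyano group should help too, by making the aldehyde a keener partner. The forecaster judged furan a reluctant diene and the carbonyl group a poor partner, and it thought these two helpers would not outweigh that.

Now for a number. What follows is electronic energy at ωB97M-V/def2-TZVP on geometries from B3LYP-D3(BJ)/def2-SVP in the gas phase, with each barrier counted from the separated molecules, wherever nothing else is named. Begin with the bare electronic count, where the calculation finds a barrier that comes to 24.2 kcal/mol in electronic energy above the separated molecules at ωB97M-V/def2-TZVP//B3LYP-D3(BJ)/def2-SVP in the gas phase. The blind forecast of 27.0 kcal/mol for the barrier in electronic energy above the separated molecules at ωB97M-V/def2-TZVP//B3LYP-D3(BJ)/def2-SVP in the gas phase was 2.8 kcal/mol too high.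

That count leaves out vibration. Zero-point energy is the vibrational energy that a molecule keeps even at absolute zero. With that term included, the step shows a barrier that comes to 25.5 kcal/mol in electronic energy with zero-point energy above the separated molecules at ωB97M-V/def2-TZVP//B3LYP-D3(BJ)/def2-SVP in the gas phase. Enthalpy gives a barrier that comes to 24.8 kcal/mol in enthalpy above the separated molecules at ωB97M-V/def2-TZVP//B3LYP-D3(BJ)/def2-SVP in the gas phase. The next kind of energy gives a barrier that comes to 39.9 kcal/mol in free energy (harmonic, 1 atm) above the separated molecules at ωB97M-V/def2-TZVP//B3LYP-D3(BJ)/def2-SVP in the gas phase. Treating the low modes differently gives a barrier that comes to 40.4 kcal/mol in free energy (low modes after Grimme, 1 atm) above the separated molecules at ωB97M-V/def2-TZVP//B3LYP-D3(BJ)/def2-SVP in the gas phase. The standard state is the remaining choice, and changing it gives a barrier that comes to 38.0 kcal/mol in free energy (harmonic, 1 M) above the separated molecules at ωB97M-V/def2-TZVP//B3LYP-D3(BJ)/def2-SVP in the gas phase. With the Grimme treatment, the same change gives a barrier that comes to 38.5 kcal/mol in free energy (low modes after Grimme, 1 M) above the separated molecules at ωB97M-V/def2-TZVP//B3LYP-D3(BJ)/def2-SVP in the gas phase.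

Every count so far began at the separated molecules. The two partners can also start from their complex, and there the calculation shows a barrier that comes to 28.9 kcal/mol in electronic energy above the complex of the two partners at ωB97M-V/def2-TZVP//B3LYP-D3(BJ)/def2-SVP in the gas phase. That start also carries a barrier that comes to 31.4 kcal/mol in free energy (low modes after Grimme, 1 atm) above the complex of the two partners at ωB97M-V/def2-TZVP//B3LYP-D3(BJ)/def2-SVP in the gas phase.

That leaves the gap between the two starting points. Counted from the complex of the two partners the barrier in electronic energy at B3LYP-D3(BJ)/def2-SVP in the gas phase is 8.3 kcal/mol higher than counted from the separated molecules. One caution: in a basis of this size each partner borrows the other's basis functions once the two are close, which lowers the complex and the transition state by a few kcal/mol against the separated molecules (basis-set superposition).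

Last comes where the step leads. For the reaction energy, the forecaster reasoned that the price of giving up the furan ring and the aldehyde's conjugation would nearly cancel the gain of two sigma bonds for two pi bonds. It expected a step close to thermoneutral and slightly uphill.

The step ends at a 2.2 kcal/mol reaction energy in electronic energy between the separate, relaxed molecules of the two sides at ωB97M-V/def2-TZVP//B3LYP-D3(BJ)/def2-SVP in the gas phase. The blind forecast of 2.0 kcal/mol for the reaction energy in electronic energy between the separate, relaxed molecules of the two sides at ωB97M-V/def2-TZVP//B3LYP-D3(BJ)/def2-SVP in the gas phase was 0.2 kcal/mol too low, which counts as a hit. The path shows a 6.9 kcal/mol reaction energy in electronic energy between the minima at the two ends of the path at ωB97M-V/def2-TZVP//B3LYP-D3(BJ)/def2-SVP in the gas phase. The geometry method shows a 15.2 kcal/mol reaction energy in electronic energy between the minima at the two ends of the path at B3LYP-D3(BJ)/def2-SVP in the gas phase.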